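What did the forecaster make of the structures at first sight? The forecaster pictured dihydrogen adding across the two ends of a chain of atoms, with the transition state expected to be a six-membered ring. It reasoned that both hydrogen atoms would be partly bonded at once.

What do the drawn structures themselves say? The reactants are `[H]/[N:2]=[N:9]/[N:8]1C[C:6]1(C)C` and `[H][H]`, and the single product is `C[CH:6](C)C/[N:8]=[N:9]/[NH2:2]`. C6 is a ring carbon of the three-membered ring and bears two methyl groups. N8 is the ring nitrogen, N9 stands next to it, and N2 is the outer nitrogen with one hydrogen. Between reactants and product, C6-Ha forms and N2-Hb forms, while Ha-Hb breaks and C6-N8 breaks. The double bond drawn between N2 and N9 in the reactant is drawn between N9 and N8 in the product. The reacting atoms Ha, Hb, N2, N9, N8 and C6 make up a ring of six.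

How high did the forecaster think the barrier would be? The forecaster reasoned that the two methyl groups on C6 would stabilise whatever electron deficiency or radical character develops there. It thought that the small ring would make the carbon-nitrogen cleavage cheap. The forecaster argued that the three-nitrogen chain should pass the electron shift from one end to the other. Against this, the forecaster judged that breaking the strong bond of dihydrogen would be costly, and it reasoned that dihydrogen should be a poor giver of hydrogen in such a transfer. From these opposing thoughts the forecaster inferred its value for the barrier.

What geometry did it picture? The forecaster expected the new carbon-hydrogen bond to be about as much made as unmade at the transition state. It expected the carbon-nitrogen bond to be stretched beyond a normal single bond but not to full separation. The forecaster reasoned that making and breaking would be about equally advanced and that the energy released would be moderate, so it expected a central transition state.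

On what footing do the numbers stand? The energies are electronic energies at B3LYP-D3/TZVP in the gas phase, each side as the set optimised it, each molecule on its own: the energies and the saddle point come from the RGD1 data set, which assigned the saddle point to this reaction with a trained classifier and reports no path followed from it at a DFT level. Ours are the bond orders (Wiberg, IAO basis) and the IAO charges, at B3LYP-D3(BJ)/def2-SVP on the set's geometries.

What does the saddle point look like? The calculation gives lengths of 1.73 Å for C6-Ha and 1.48 Å for N2-Hb and 0.91 Å for Ha-Hb and 2.05 Å for C6-N8 at the transition state. In bond orders, the calculation finds N2-N9 with a bond order of 1.43 and N9-N8 with a bond order of 1.46. On the two new bonds to hydrogen: the bond order of N2-Hb at the transition state, 0.37, is larger than that of C6-Ha, 0.31. On the two bonds that break: the bond order of C6-N8 at the transition state, 0.32, is smaller than that of Ha-Hb, 0.55.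

How far has each bond come? The calculation says that C6-Ha stands at 33% of its change in bond order at the transition state, and that C6-N8 stands at 66% of its change in bond order. At C6, then, breaking is ahead of making, against the forecaster's guess that the two would be about equally advanced. For the hydrogen that goes to nitrogen, at the transition state, Ha-Hb and N2-Hb are about equally far along. Over the whole set, the four forming and breaking bonds have made 46% of their change in bond order on average at the transition state.

How is the charge spread over the hydrogens? The calculation gives Ha with a charge of -0.05 e and Hb with a charge of 0.09 e.

How high is the climb? The calculation gives a barrier above the separate reactants that comes to 45.5 kcal/mol. Beside it stands a reaction energy of -55.7 kcal/mol. For the way back the calculation gives a reverse barrier of 101.2 kcal/mol above the product.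

What became of the forecast, item by item? On the barrier: the blind forecast of 36.0 kcal/mol for the barrier came out 9.5 kcal/mol too low. On the new bond at carbon: the blind forecast of 1.55 Å for C6-Ha at the transition state came out 0.18 Å too short. On the ring bond that opens: the forecast of 2.10 Å for C6-N8 came out 0.05 Å too long, which counts as a hit. On the position of the transition state: the blind forecast that the transition state would be central holds: the transition state is central. A second calculation, at the more reliable ωB97M-V/def2-TZVP//B3LYP-D3(BJ)/def2-SVP and with each molecule at its lowest located minimum, gives this step a forward barrier of 54.2 kcal/mol.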